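`COC(=O)[C:9](=[CH2:8])/[CH:4]=[CH:3]/COC/[CH:1]=[CH:2]/F`

A: In the reactant the ester group sits on C9, an inner carbon of the diene that runs C8, C9, C4, C3. C8 is a methylene end. Fluorine sits on C2, and C2 is double-bonded to C1. From C3 to C1 runs a tether of methylene, ether oxygen, methylene. The step as drawn is `COC(=O)[C:9](=[CH2:8])/[CH:4]=[CH:3]/COC/[CH:1]=[CH:2]/F>>COC(=O)[C:9]1=[CH:4][C@@H:3]2COC[C@H:1]2[C@H:2](F)[CH2:8]1`.

B: Which bonds have to change?

A: C8-C2 forms and C3-C1 forms, so two bonds form. C9-C4 rises to a double bond. C8-C9 drops to a single bond, C4-C3 drops to a single bond, and C2-C1 drops to a single bond. The drawn product carries a six-membered carbocycle fused to a five-membered ring that holds the oxygen. The ester group stays on C9, and the fluorine stays on C2.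

A: The step drawn here, read from left to right, is an intramolecular Diels-Alder reaction.

B: With only the structures in hand, what would one anticipate?

A: The forecaster reasoned that the short tether would hold C3 and C1 within reach, so C3-C1 should change before C8-C2. It reasoned that the fluorine on C2 would make that alkene a poor partner, and it expected a barrier pushed up by that. The forecaster expected a central transition state and a path running in one stage.

B: Then to the calculation. On what terms does it speak?

A: The level is B3LYP-D3(BJ)/def2-SVP in the gas phase and the energies are given in electronic energy, unless something else is named; a barrier is counted from the minimum at the reactant end of the path. Also, charges are IAO charges and bond orders are Wiberg bond orders in the IAO basis.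

B: Where do C8-C2 and C3-C1 stand near the start of the stretch?

A: At 3% of the stretch of the path in which the bonds change the electronic energy at B3LYP-D3(BJ)/def2-SVP in the gas phase is 15.4 kcal/mol above the minimum at the reactant end of the path, with C8-C2 at 2.74 Å (bond order 0.06), C3-C1 at 2.60 Å (0.05).

B: Where does the transition state lie?

A: The transition state comes at 42% of the stretch of the path in which the bonds change.

B: And what do C8-C2 and C3-C1 look like there?

A: At 42% of the stretch of the path in which the bonds change the electronic energy at B3LYP-D3(BJ)/def2-SVP in the gas phase is 23.6 kcal/mol above the minimum at the reactant end of the path, with C8-C2 at 2.28 Å (bond order 0.33), C3-C1 at 2.25 Å (0.29).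

B: How does that place the transition state along the path?

A: The blind forecast that the transition state would be central does not hold: judged by how far the bond changes have come, the transition state is early.

B: How high is it?

A: The calculation finds a 23.6 kcal/mol barrier in electronic energy above the minimum at the reactant end of the path at B3LYP-D3(BJ)/def2-SVP in the gas phase. Beside it stands a 28.4 kcal/mol barrier in electronic energy above the minimum at the reactant end of the path at ωB97M-V/def2-TZVP//B3LYP-D3(BJ)/def2-SVP in the gas phase. The blind forecast of 27.0 kcal/mol for the barrier in electronic energy above the minimum at the reactant end of the path at B3LYP-D3(BJ)/def2-SVP in the gas phase lies 3.4 kcal/mol over the calculated value.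

B: Do C8-C2 and C3-C1 change together or one after the other?

A: At the transition state, C8-C2 and C3-C1 are about equally far along. Along the path, C8-C2 reaches half of its change at 52% of the stretch of the path in which the bonds change, and C3-C1 reaches half of its change at 55% of that stretch. Turning to the sequence, the blind forecast that C3-C1 would change before C8-C2 along the path stays open: the calculation does not settle it. The forecast that the path would run in one stage holds: along the path the bonds change in one stage.

B: What do C8-C2 and C3-C1 look like on the far side of the barrier?

A: At 76% of the stretch of the path in which the bonds change the electronic energy at B3LYP-D3(BJ)/def2-SVP in the gas phase is 3.0 kcal/mol above the minimum at the reactant end of the path, with C8-C2 at 1.87 Å (bond order 0.82), C3-C1 at 1.92 Å (0.74). At 76% of that stretch the path is not yet at its end: the energy there lies 40.2 kcal/mol above the minimum at the product end of the path. The calculation gives a reaction energy of -37.2 kcal/mol in electronic energy between the minima at the two ends of the path at B3LYP-D3(BJ)/def2-SVP in the gas phase.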